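Let us begin with what sits on the reacting atoms in `CO[c:5]1[cH:2][cH:6]oc(=O)[cH:3]1.CO[C:7]#[C:4]C>>CO[C:5]1=[CH:2][C@H:6]2OC(=O)[C@@H:3]1[C:7](OC)=[C:4]2C`. In the pyrone ring, C3 stands next to the ring carbonyl carbon and C6 stands next to the ring oxygen. The methoxy group sits on C5, the neighbour of C3 and C2. On the alkyne, C7 carries a methoxy group and C4 carries a methyl group. Two bonds must form, C3-C7 and C6-C4, and we get a bridged bicycle with C3 and C6 as its bridgeheads. The ring oxygen and the carbonyl carbon stay in the drawn product as one of the bridges. In the old pyrone ring, C5-C2 rises to a double bond, and C3-C5 and C2-C6 drop to single bonds, while in the old alkyne, C4-C7 drops from a triple to a double bond.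

The step drawn here, read from left to right, is a Diels-Alder reaction of a 2-pyrone with an alkyne.

What would one predict from these drawings alone? The forecaster reasoned that the methoxy groups on C5 and C7 would make both partners electron-rich, so that the usual donor-acceptor help would be weak. It expected the pyrone to surrender delocalized stabilization on bending. It also expected the alkyne to pay for bending its substituents. The forecaster thought that both costs would push the barrier up. On the reaction energy, the forecaster argued that trading pi bonds for two new single bonds should be favourable, but it reasoned that the lost delocalization and the new bicyclic cage would take back a large share.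

Now we can put energies on the board. Energies are given in electronic energy at ωB97M-V/def2-TZVP//B3LYP-D3(BJ)/def2-SVP in the gas phase, unless something else is named, and a barrier is counted from the separated molecules. The climb to the saddle point comes out as a 27.0 kcal/mol barrier in electronic energy above the separated molecules at ωB97M-V/def2-TZVP//B3LYP-D3(BJ)/def2-SVP in the gas phase. The blind forecast of 27.0 kcal/mol for the barrier in electronic energy above the separated molecules at ωB97M-V/def2-TZVP//B3LYP-D3(BJ)/def2-SVP in the gas phase was exactly right, which counts as a hit.

Next we ask what the choice of method does to that climb. Keeping the structures of the saddle point and of the minima on both sides as B3LYP-D3(BJ)/def2-SVP gave them, the barrier in electronic energy above the separated molecules in the gas phase is 22.2 kcal/mol at B3LYP-D3(BJ)/def2-SVP, 31.0 kcal/mol at B3LYP/6-31G(d), 20.1 kcal/mol at PBE0-D3(BJ)/def2-SVP and 27.0 kcal/mol at ωB97M-V/def2-TZVP. We can read two of those gaps as shifts of their own. Going from B3LYP-D3(BJ)/def2-SVP to B3LYP/6-31G(d)//B3LYP-D3(BJ)/def2-SVP, in electronic energy in the gas phase, raises the barrier, counted from the separated molecules, by 8.8 kcal/mol. Going from B3LYP-D3(BJ)/def2-SVP to PBE0-D3(BJ)/def2-SVP//B3LYP-D3(BJ)/def2-SVP, in electronic energy in the gas phase, lowers the barrier, counted from the separated molecules, by 2.1 kcal/mol.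

That leaves the question of where the step leads. The path ends with a reaction energy in electronic energy between the minima at the two ends of the path at ωB97M-V/def2-TZVP//B3LYP-D3(BJ)/def2-SVP in the gas phase that comes to -31.3 kcal/mol. Beside it stands a reaction energy in electronic energy between the minima at the two ends of the path at B3LYP-D3(BJ)/def2-SVP in the gas phase that comes to -26.5 kcal/mol. Last comes a reaction energy in electronic energy between the separate, relaxed molecules of the two sides at ωB97M-V/def2-TZVP//B3LYP-D3(BJ)/def2-SVP in the gas phase that comes to -42.5 kcal/mol. The blind forecast of -24.0 kcal/mol for the reaction energy in electronic energy between the separate, relaxed molecules of the two sides at ωB97M-V/def2-TZVP//B3LYP-D3(BJ)/def2-SVP in the gas phase was 18.5 kcal/mol too high.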